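Two molecules are drawn here, and the groups on and next to their reacting atoms can be read straight off the structures: `COC(=O)C[N-:2]/[N+:3](C)=[N:1]/C.FC(F)(F)[C:7]#[CH:8]>>COC(=O)C[N:2]1[N:3](C)[N:1](C)[C:7](C(F)(F)F)=[CH:8]1`. As drawn, from left to right, this step is a 1,3-dipolar cycloaddition of an azimine to an alkyne.

In the azimine, a chain of three nitrogens runs N2, N3, N1. N2 carries the formal negative charge and a methylene group, and that methylene group leads on to a methyl ester. N3, in the middle of the chain, carries the formal positive charge and a methyl group. N1 carries a methyl group of its own and is joined to N3 by a double bond, while N2 is joined to N3 by a single bond. The alkyne has two different ends. C7 bears the trifluoromethyl group, and C8 is the terminal carbon and bears one hydrogen.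

The two ends of the nitrogen chain meet the two ends of the triple bond: N1 pairs with the carbon that bears the trifluoromethyl group, and N2 pairs with the carbon that bears the hydrogen. Two bonds form, N1-C7 and N2-C8. N1-N3 drops to a single bond, and C7-C8 drops to a double bond. At the saddle point the reacting atoms N1, N3, N2, C8 and C7 form a ring of five atoms.

The product is a neutral five-membered ring of three nitrogens and two carbons. C7 now bears N1 and the trifluoromethyl group, C8 bears N2 and its hydrogen, and a double bond joins the two carbons.

Both barriers are electronic energies in the gas phase, counted from the separated molecules, on geometries from B3LYP-D3(BJ)/def2-SVP. The barrier of this step: 14.7 kcal/mol at B3LYP/def2-SVP; 6.9 kcal/mol at B3LYP-D3(BJ)/def2-SVP; the move, -7.8 kcal/mol. Over 255 steps of the class, computed alike, that change has a median of -8.8 kcal/mol; its middle eight tenths run from -10.2 kcal/mol to -7.4 kcal/mol: this step lies inside that span. What to allow for on a next step of this class computed alike: 1.4 kcal/mol around the barrier at B3LYP/def2-SVP with the class's median added, as in eight of ten or more of these steps. Held against this step: the sum, 5.9 kcal/mol, lies 1.0 kcal/mol from the barrier at B3LYP-D3(BJ)/def2-SVP, 6.9 kcal/mol: inside the allowance.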